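`[CH:3]#[N+:9][CH2-:1].CS(=O)(=O)/[CH:4]=[CH:2]/C>>CS(=O)(=O)[C@@H:4]1[CH:3]=[N:9][CH2:1][C@H:2]1C`

`[CH:3]#[N+:9][CH2-:1].C/[CH:4]=[CH:2]/C>>C[C@@H:4]1[CH:3]=[N:9][CH2:1][C@H:2]1C`

One class holds both reactions shown: taken from left to right as drawn, either one is a 1,3-dipolar cycloaddition of a nitrile ylide to an alkene.

In the methylsulfonyl member and the methyl member alike, the left-hand side holds the same nitrile ylide, with N9 joined by a triple bond to C3 and by a single bond to the methylene carbon C1, and an alkene whose double bond lies between C2 and C4. The right-hand side of each reaction is one molecule with a five-membered ring that contains one nitrogen atom. Its ring atoms, in sequence, are C1, N9, C3, C4 and C2. Two bonds are new on that side: C3-C4 forms, and C1-C2 forms. C4-C2 drops to a single bond. The triple bond of the ylide is drawn there as a double bond. No pair of atoms bonded on the left-hand side is parted on the right-hand side. The one group that is changed stands on C4: a methylsulfonyl group, attached through sulfur, in the methylsulfonyl member, and a methyl group in the methyl member. On the left-hand side that group sits on an alkene carbon; on the right-hand side it sits on a ring carbon, with C3 and C2 as its ring neighbours. C4 is itself one of the atoms whose bonds change.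

Structures are not part of the comparison: reactants and products are those of B3LYP-D3(BJ)/def2-SVP, and so are the harmonic frequencies; the four reaction energies are computed at B3LYP-D3(BJ)/def2-SVP for the gas phase; for both members the reaction energy is taken between the separate, relaxed molecules of the two sides, right-hand side less left-hand side; which member has the lower, that is the more negative, reaction energy is said only for differences above 1.0 kcal/mol; each free energy is that of ideal gases at 1 atm and 298.15 K; a product that is one molecule has less free motion than the two reactants had, and only the free energy counts that loss of entropy. For the reaction energy in electronic energy the calculation returns -72.2 kcal/mol for the methylsulfonyl member and -68.7 kcal/mol for the methyl member; the two differ by 3.5 kcal/mol, with the methylsulfonyl member the lower. Taken in free energy, the reaction energy is -52.6 kcal/mol in the methylsulfonyl member's case and -49.7 kcal/mol in the methyl member's; the two differ by 2.9 kcal/mol, with the methylsulfonyl member the lower. The difference, the methyl member's reaction energy less the methylsulfonyl member's, is what a formal exchange would cost or give: the methyl member's reaction forwards together with the methylsulfonyl member's backwards. The shifts from electronic energy to free energy are +19.6 kcal/mol (the methylsulfonyl member) and +19.0 kcal/mol (the methyl member): the difference goes from +3.5 kcal/mol to +2.9 kcal/mol, a change of 0.6 kcal/mol. For this class the count runs over 328 pairs, which draw on 315 reactions: signs aside, the median is 19.5 kcal/mol for a reaction energy's shift and 0.5 kcal/mol for a difference's change, and 0.9 kcal/mol bounds the change in eight pairs out of ten; a lower member can be named in electronic energy in 225 pairs: in free energy the same member is lower in 198, the other in none, and the call is too close in 27; this pair was itself counted for the class. For a pair of the class that was not counted, the difference in electronic energy serves as the estimate in free energy, to within 0.9 kcal/mol eight times out of ten; the ranking is kept in 198 of 225 ranked pairs; a difference changes by 0.5 kcal/mol in the median, a reaction energy on its own shifts by 19.5 kcal/mol: at least twice as much; the 0.9 kcal/mol reflects how the differences scatter, not how accurate the harmonic treatment is. This pair: a change of 0.6 kcal/mol in the difference, within the 0.9 kcal/mol that covers eight pairs in ten; and the methylsulfonyl member keeps the lower reaction energy from electronic energy to free energy.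

How often such an estimate holds was counted on some computed cases of the class; for further cases it may hold less often.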